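`CC(C)C[c:5]1[n:10][n:8][cH:3][n:2][n:4]1.[CH:9]#[CH:6]`

You have two bonds to make here, C5-C9 and C3-C6, and you read them off this reaction: `CC(C)C[c:5]1[n:10][n:8][cH:3][n:2][n:4]1.[CH:9]#[CH:6]>>CC(C)C[C@:5]12[N:10]=[N:8][C@H:3]([N:2]=[N:4]1)[CH:6]=[CH:9]2`. The step drawn here, read from left to right, is a Diels-Alder reaction of an azine with an alkyne. What stands on the left? `CC(C)C[c:5]1[n:10][n:8][cH:3][n:2][n:4]1` is a six-membered ring of four nitrogens and two carbons, with the atoms in the sequence C5, N10, N8, C3, N2, N4. C5 carries an isobutyl group through its methylene end, and C3 carries one hydrogen. The partner, `[CH:9]#[CH:6]`, is an alkyne of two carbons, C9 and C6, joined by a triple bond, each with one hydrogen. And on the right? `CC(C)C[C@:5]12[CH:9]=[CH:6][C@H:3]([N:8]=[N:10]1)[N:2]=[N:4]2` is one bicyclic molecule with two bridgeheads, C5 and C3, linked by three bridges of two atoms each: N10 and N8, N4 and N2, C9 and C6. C5 is bonded to C9, N10, N4 and the methylene of the isobutyl group; C3 is bonded to C6, N8, N2 and its hydrogen. What has to break? As drawn, no bond breaks outright. C5-N4, C5-N10, N2-C3 and N8-C3 each drop to a single bond. N4-N2 and N10-N8 each rise to a double bond. C9-C6, a triple bond on the left, is a double bond on the right. Each reaction energy is taken between the separate, relaxed molecules of the two sides; all energies are electronic energies in the gas phase; the two levels differ in how the energy is computed, not in the structures: the geometries are those of B3LYP-D3(BJ)/def2-SVP. The reaction energy of this step is -37.3 kcal/mol at M06-2X/def2-TZVP, -39.1 kcal/mol at ωB97M-V/def2-TZVP, a shift of -1.8 kcal/mol. Within the class, over 182 counted steps, the shift has its median at -3.1 kcal/mol; -4.0 kcal/mol to -2.2 kcal/mol holds eight of ten; among those counted, this step lies over that span. For a further step of this class, the class's rule gives that step's reaction energy at ωB97M-V/def2-TZVP as the one at M06-2X/def2-TZVP less 3.1 kcal/mol, with a margin of 0.9 kcal/mol, that span's farthest reach from its median; the margin tells how well the one level can stand in for the other in this class, not how accurate either is. Worked on this step, -37.3 kcal/mol less 3.1 kcal/mol makes -40.4 kcal/mol; the value computed at ωB97M-V/def2-TZVP is -39.1 kcal/mol; the difference, 1.3 kcal/mol, is outside the margin; the rule aside, 1.8 kcal/mol separates the value at M06-2X/def2-TZVP from the value at ωB97M-V/def2-TZVP.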